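Reading `COC(OC)C1CC[C:9](=[O+:3][O-:2])[CH2:7]C1>>COC(OC)[C@H]1CC[C:9]([O:3][OH:2])=[CH:7]C1`, the bond to make is H7-O2 and the bond to break is H7-C7. The step drawn here, read from left to right, is a 1,4-shift of a hydrogen from the syn alkyl group of a carbonyl oxide to its end oxygen.

What is the reactant? It is a single molecule built on a six-membered carbon ring. Ring carbon C9 carries the carbonyl oxide: a double bond joins C9 to O3, and a single bond joins O3 to the end oxygen O2. O3 bears a formal positive charge and O2 a formal negative charge.

What sits at the reacting atoms? C7 is a ring methylene joined directly to C9, and H7 is one of its two hydrogens. O2 carries no hydrogen and is bonded to O3 alone. The ring carbon opposite C9 bears a dimethoxymethyl group.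

What is new in the product? The product is a cyclohexene hydroperoxide with no formal charges. C7-C9 rises to a double bond, and C9-O3 drops to a single bond. C9 now bears the hydroperoxide group, with the former H7 on O2, and C7 bears one hydrogen.

One level throughout, B3LYP-D3(BJ)/def2-SVP, gas phase, geometries and harmonic frequencies included; in this class one molecule passes through the saddle point; each barrier is taken from the reactant at its lowest located minimum. A barrier with zero-point energy is the electronic barrier plus the change in the energy that vibrations retain at absolute zero. This step's barrier: 15.4 kcal/mol in electronic energy, 12.8 kcal/mol with zero-point energy; the correction is -2.6 kcal/mol. Over 63 counted steps of the class: a median correction of -2.7 kcal/mol, -3.1 kcal/mol to -2.4 kcal/mol for four in five; this step's correction lies inside that range. For a further step of the class: its electronic barrier less 2.7 kcal/mol, margin 0.4 kcal/mol: enough in at least four of five counted steps. 15.4 kcal/mol less 2.7 kcal/mol leaves 12.7 kcal/mol; computed: 12.8 kcal/mol; the gap, 0.1 kcal/mol, lies inside the margin.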